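`[H]/N=C(/C)[N:6](C)[CH2:3][CH3:9]`

Bond bookkeeping to start: C3-H3 breaks, C3-C9 breaks, and C9-H3 forms. The labelled reaction is `[H]/N=C(/C)[N:6](C)[CH2:3][CH3:9]>>[H]/N=C(C)\[N+:6](C)=[C-:3]\[H].[CH4:9]`. The starting material `[H]/N=C(/C)[N:6](C)[CH2:3][CH3:9]` carries an ethyl group on N6, with C3 as the methylene carbon and C9 as the terminal methyl carbon. H3 sits on C3 at the start and ends up on C9, so the methyl group leaves with a hydrogen taken from its own neighbour and comes off as methane, `C`. What stays behind is `[H]/[C-:3]=[N+:6](C)/C(C)=N\[H]`: C3 keeps one hydrogen, is drawn with a negative formal charge, and N6 is drawn with a positive one. In the drawing C3-N6 rises to a double bond.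

At the saddle point the reacting atoms C3, H3 and C9 form a ring of three atoms. The saddle point and the minima on both sides of it were optimised at B3LYP-D3(BJ)/def2-SVP in the gas phase. Every other level in these notes is a single point on those geometries.

Questions to keep open for my later self. How high is the climb for pushing methane out of an ethyl group this way? How much does that number move when the level is changed while the geometries stay put? Which way does it move at each of the other two levels?

Convention before any energy appears: unless something else is named, an energy here is an electronic energy at B3LYP-D3(BJ)/def2-SVP in the gas phase, and a barrier is counted from the minimum at the reactant end of the path.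

Shifts come before absolute values. Going to the Minnesota-type level: set against B3LYP-D3(BJ)/def2-SVP, M06-2X/def2-TZVP//B3LYP-D3(BJ)/def2-SVP raises the barrier, counted from the minimum at the reactant end of the path, by 5.1 kcal/mol, both in electronic energy in the gas phase. Then the range-separated one: set against B3LYP-D3(BJ)/def2-SVP, ωB97M-V/def2-TZVP//B3LYP-D3(BJ)/def2-SVP raises the barrier, counted from the minimum at the reactant end of the path, by 4.4 kcal/mol, both in electronic energy in the gas phase.

Now the barriers themselves, in the same order of levels. The calculation gives the following for the climb to the three-membered saddle point: on the geometries optimised at B3LYP-D3(BJ)/def2-SVP, the saddle point's and those of the minima on both sides, the barrier in electronic energy above the minimum at the reactant end of the path in the gas phase comes to 79.1 kcal/mol at B3LYP-D3(BJ)/def2-SVP, 84.2 kcal/mol at M06-2X/def2-TZVP and 83.5 kcal/mol at ωB97M-V/def2-TZVP.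

The other end of the path gets its own paragraph, again level by level. For methane plus the charge-separated fragment the calculation gives a reaction energy of 57.4 kcal/mol in electronic energy between the minima at the two ends of the path at B3LYP-D3(BJ)/def2-SVP in the gas phase. The next level gives a reaction energy of 57.0 kcal/mol in electronic energy between the minima at the two ends of the path at M06-2X/def2-TZVP//B3LYP-D3(BJ)/def2-SVP in the gas phase. The third level gives a reaction energy of 55.2 kcal/mol in electronic energy between the minima at the two ends of the path at ωB97M-V/def2-TZVP//B3LYP-D3(BJ)/def2-SVP in the gas phase.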